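Student: What happens along the path of this step, from the two reactants to the ring?

Tutor: Begin at the reactant end, with the whole reaction as drawn: `CC(=O)[N-:9][N+:8](C)=[CH2:2].O=C(C(F)(F)F)[CH:4]=[CH2:3]>>CC(=O)[N:9]1[N:8](C)[CH2:2][CH2:3][C@H:4]1C(=O)C(F)(F)F`. As drawn, from left to right, this step is a 1,3-dipolar cycloaddition of an azomethine imine to an alkene. One reactant is `CC(=O)[N-:9][N+:8](C)=[CH2:2]`. Its chain runs from the acetyl group through N9 and N8 to C2. N9 carries the acetyl group and the formal negative charge. N8 carries the methyl group and the formal positive charge, and it is double-bonded to C2, the methylene end. The other reactant is `O=C(C(F)(F)F)[CH:4]=[CH2:3]`. Its double bond joins C3, a methylene end, to C4, and C4 carries the trifluoroacetyl group. The product is `CC(=O)N1[C@H](C(=O)C(F)(F)F)CCN1C`, with a five-membered ring that holds two neighbouring nitrogen atoms.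

Reading the labels across the arrow, two bonds form: C2-C3 and N9-C4. C2-N8 drops to a single bond. C3-C4 drops to a single bond. The ring runs N9, N8, C2, C3, C4 and back to N9. The acetyl group on N9, the methyl group on N8 and the trifluoroacetyl group on C4 stay in place as substituents of the ring.

What comes now is from the calculation. The level is B3LYP-D3(BJ)/def2-SVP in the gas phase, the energies are given in electronic energy and a barrier is counted from the complex of the two partners, unless something else is named. The bond orders are of Wiberg's kind, in the IAO basis. Look at the two forming bonds, C2-C3 and N9-C4: at 1% of the stretch of the path in which the bonds change, the electronic energy at B3LYP-D3(BJ)/def2-SVP in the gas phase is 2.8 kcal/mol above the complex of the two partners, with C2-C3 at 2.67 Å (bond order 0.10), N9-C4 at 2.79 Å (0.03).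

How high is the barrier? The calculation finds a barrier that comes to 6.8 kcal/mol in electronic energy above the complex of the two partners at B3LYP-D3(BJ)/def2-SVP in the gas phase. Beside it stands a barrier that comes to 10.6 kcal/mol in electronic energy above the complex of the two partners at ωB97M-V/def2-TZVP//B3LYP-D3(BJ)/def2-SVP in the gas phase.

Where on the path does the transition state lie? The transition state comes at 29% of the stretch of the path in which the bonds change. How far have the two forming bonds changed at that point? At the transition state the two forming bonds stand, on average, at 28% of their change in bond order; under 40% counts as early and over 60% as late, so it is early; the per cent of the stretch measures something else, the place on the way. Which of the two has come further there? At the transition state, C2-C3 is further along than N9-C4.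

Do C2-C3 and N9-C4 change together or one after the other? Along the path N9-C4 lags behind C2-C3. Where is each bond halfway? C2-C3 is half changed at 31% of the stretch of the path in which the bonds change, and N9-C4 is half changed at 70% of that stretch. The path runs in two stages through a single transition state, with no minimum between them.

Return to C2-C3 and N9-C4: at 50% of the stretch of the path in which the bonds change, the electronic energy at B3LYP-D3(BJ)/def2-SVP in the gas phase is 0.1 kcal/mol above the complex of the two partners, with C2-C3 at 1.63 Å (bond order 0.87), N9-C4 at 2.40 Å (0.26). The path goes on beyond the point at 50% of that stretch: the energy there is still 27.1 kcal/mol above the minimum at the product end of the path. The step has a reaction energy of -27.0 kcal/mol in electronic energy between the minima at the two ends of the path at B3LYP-D3(BJ)/def2-SVP in the gas phase.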